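Reacting atoms first, read off the step as drawn, `CC(=O)N(C)c1cc[c:1]([O:5][C:4](C)=[S:3])cc1>>CC(=O)N(C)c1cc[c:1]([S:3][C:4](C)=[O:5])cc1`: C1 is a carbon of a benzene ring and bears O5, O5 is singly bonded to C4, and C4 bears a methyl group and a double bond to S3. The step drawn here, read from left to right, is a 1,3 shift of an aryl group from oxygen to sulfur in O-aryl thiono compounds. Note for later: one molecule on each side, no partner drawn, and the two are isomers. The reactant is the thionoacetate ester of a phenol, with oxygen in the ester link and sulfur as the terminal atom on C4. Both ring carbons next to C1 carry hydrogen. Opposite C1, in the para position, the ring carries a nitrogen, and that nitrogen bears a methyl group and an acetyl group, making it a tertiary amide. Neither side has a formal charge. At C1 the change is one of neighbours: C1-S3 forms and C1-O5 breaks. At C4, O5-C4 rises to a double bond and C4-S3 drops to a single bond. What is new in the product, a thioacetate ester of a thiophenol: C1 now bears S3, and C4 is a carbonyl carbon with O5 as its oxygen. The geometries come from B3LYP-D3(BJ)/def2-SVP; the barriers, electronic energies in the gas phase, count from the reactant at its lowest located minimum. At B3LYP/def2-SVP this step's barrier is 41.9 kcal/mol, at B3LYP-D3(BJ)/def2-SVP 41.6 kcal/mol: a move by -0.3 kcal/mol. In its class 253 steps are computed alike, median move -0.2 kcal/mol; eight of ten of those steps lie between -0.5 kcal/mol and +0.3 kcal/mol: this step lies inside that span. The class's median move is small, -0.2 kcal/mol, so it is the allowance that counts; on a next step computed alike the B3LYP/def2-SVP barrier and the class's median together estimate the barrier that B3LYP-D3(BJ)/def2-SVP would give, allowance 0.5 kcal/mol: eight of ten or more of the counted steps lay inside. The bare distance between this step's two barriers is 0.3 kcal/mol; after the median is added the sum, 41.7 kcal/mol, stands 0.1 kcal/mol away, within the allowance. This step is one of the 253 steps counted.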